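`CO[C:6](=[O:7])[N-:8][N+:5]#[C:9]c1cccc(Cl)c1`

The question is which bonds change in the step below and what barrier the calculation gives for it. At the reacting atoms, the drawing carries a methoxy group on C6 and a meta-chlorophenyl group on C9: `CO[C:6](=[O:7])[N-:8][N+:5]#[C:9]c1cccc(Cl)c1>>CO[c:6]1[o:7][c:9](-c2cccc(Cl)c2)[n:5][n:8]1`. The step drawn here, read from left to right, is a ring closure of an N-acyl nitrile imine to a 1,3,4-oxadiazole. The ring closes through the carbonyl oxygen of the alkoxycarbonyl group on nitrogen, not through that group's alkoxy oxygen. In the reactant, C6 is a carbonyl carbon, double-bonded to O7 and single-bonded to N8. N8 carries a formal negative charge and is bonded to N5, which carries a formal positive charge and a triple bond to C9. The product carries no formal charges, and it has O7, C6, N8, N5 and C9 in a five-membered ring. The new bond is C9-O7, which closes that ring. With the product written in localised bonds, C6-O7 drops to a single bond, N8-C6 rises to a double bond, and C9-N5, triple in the reactant, is a double bond. The barriers told here are electronic energies, all at B3LYP-D3(BJ)/def2-SVP; a barrier is counted from the reactant at its lowest located minimum; every structure stays as optimised in the gas phase; a solvent model changes the energy alone. For this step the calculation gives a barrier of 11.3 kcal/mol in the gas phase and of 12.4 kcal/mol in a conductor-like polarizable continuum model of toluene, and the shift is +1.1 kcal/mol. With 134 steps of this class counted, a median shift of +0.8 kcal/mol is found, and a span of +0.3 kcal/mol to +1.0 kcal/mol for eight of ten; this step is one of the counted; it lies above that span. As for a further step of this class, to get the barrier in the conductor-like model of toluene, add 0.8 kcal/mol to the one in the gas phase; the margin on that is 0.5 kcal/mol, the farthest that the span runs from its median; what the margin covers is the shift's spread among the counted steps, not a model's error; the margin of this class is larger than half of its median shift (0.5 kcal/mol against 0.8 kcal/mol): in eight of ten counted steps the barrier shifts the same way, by +0.3 kcal/mol at one end and +1.0 kcal/mol at the other. For the step at hand, 11.3 kcal/mol plus 0.8 kcal/mol gives 12.1 kcal/mol; the barrier computed in the conductor-like model of toluene is 12.4 kcal/mol; the two lie 0.3 kcal/mol apart, inside the margin; with nothing added the gap would be 1.1 kcal/mol; the margin goes by the span's longer side, so a step past the end that lies nearer the median may still be inside it.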